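`[H]/N=[C:9](N)\[N+:4](N)=[C-:6]\C`

C9-C6 has to be made and C9-N4 has to be broken in `[H]/N=[C:9](N)\[N+:4](N)=[C-:6]\C>>[H]/N=[C:9](N)\[C:6](C)=[N:4]\N`. A carbon-carbon bond forms and a carbon-nitrogen bond breaks: this step and the other members of its class, steps that start from one molecule, taken from a public data set and computed anew, share this pattern of bonds. Of a structure only the changing bonds, and which of them have an atom in common, decide on membership; 10 non-hydrogen atoms is the largest member's size.

What is the reactant? It is a single open chain of three carbons and four nitrogens, with two formal charges drawn on neighbouring atoms: plus on N4 and minus on C6.

What sits at N4 and C6? N4 has three neighbours: C9, an amino group and C6, to which it is doubly bonded. C6 bears a methyl group and has no other substituent.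

What sits at C9? It bears an imino group, whose nitrogen carries a hydrogen, and an amino group. Its third neighbour is N4.

Which atom do the two changing bonds share? They share C9. N4 and C6 are direct neighbours, so C9, with its imino and amino groups, passes from N4 to the adjacent C6 across one link of the chain.

What is new in the product? C9-C6 is the new bond. C6 now bears C9, the methyl group and N4, while N4 bears C6 and its amino group, and neither atom carries a formal charge.

On geometries from B3LYP-D3(BJ)/def2-SVP throughout: electronic energies in the gas phase, with barriers from the minimum at the reactant end of the path.

Between B3LYP-D3(BJ)/def2-SVP and ωB97M-V/def2-TZVP this step's barrier moves by -0.7 kcal/mol: from 36.4 kcal/mol to 35.7 kcal/mol. That move has a median of +0.3 kcal/mol in its class (155 steps computed alike) and runs from -5.1 kcal/mol to +6.3 kcal/mol in eight of ten: this step lies inside that span. The class's median move is small, +0.3 kcal/mol, so it is the allowance that counts; the barrier at ωB97M-V/def2-TZVP of a next step computed alike is estimated by its barrier at B3LYP-D3(BJ)/def2-SVP with the class's median added, give or take 6.0 kcal/mol: the sum lay that near in eight of ten or more of the steps counted. With nothing added this step's barrier at B3LYP-D3(BJ)/def2-SVP lies 0.7 kcal/mol from the one at ωB97M-V/def2-TZVP; the class's median brings it to 36.7 kcal/mol, which is 1.0 kcal/mol off: within the allowance; for this one step adding the median widens the miss. This step belongs to the 155 steps counted.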